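Note to self: both members start from the same enol, `[CH2:1]=[CH:5]O`, and differ in one group on the aldehyde partner. The carbamimidoyl member brings `[H]/N=C(/N)[CH:3]=O`, the diazenyl (cis) member `[H]/N=N\[CH:3]=O`. Either way the varied group sits directly on C3, the carbonyl carbon that also carries H3. That atom gains one bond and loses another. Reading the drawn change: C1-C3 forms, C3-H3 breaks, C5-H3 forms, and C5-C1 drops to a single bond, giving `[H]/N=C(/N)C(=O)CCO` and `[H]/N=N\C(=O)CCO`.

The forecaster pictured C1 as the nucleophilic end of the enol attacking C3. The forecaster reasoned that the barrier would depend largely on how electrophilic C3 would be. It argued, mistakenly, that the two nitrogens of the carbamimidoyl group would feed electron density into the carbonyl and partly deactivate it; in fact the group is bound through carbon, and its amino lone pair feeds its own imine bond, not the carbonyl. The cis diazenyl group should act as a strong acceptor and should leave C3 electron-poor. The forecaster expected the diazenyl (cis) member to have the lower barrier, and it guessed the size of the gap as well.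

What follows is electronic energy at ωB97M-V/def2-TZVP on geometries from B3LYP-D3(BJ)/def2-SVP in the gas phase wherever nothing else is named, with each barrier counted from the complex of the two partners. The blind forecast that the diazenyl (cis) member would have the lower barrier holds: the barrier in electronic energy above the complex of the two partners at ωB97M-V/def2-TZVP//B3LYP-D3(BJ)/def2-SVP in the gas phase for the carbamimidoyl member, 49.6 kcal/mol, is higher than that for the diazenyl (cis) member, 46.0 kcal/mol. On the size of the gap, the blind forecast of 4.0 kcal/mol for the gap by which the diazenyl (cis) member would lie below the other, both barriers taken in electronic energy above the complex of the two partners at ωB97M-V/def2-TZVP//B3LYP-D3(BJ)/def2-SVP in the gas phase, came out 0.4 kcal/mol too large, which counts as a hit. Member against member, the barrier in electronic energy above the complex of the two partners at ωB97M-V/def2-TZVP//B3LYP-D3(BJ)/def2-SVP in the gas phase of the carbamimidoyl member lies 3.6 kcal/mol above that of the diazenyl (cis) member.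

Now each transition state, where the reacting atoms C1, C3, H3 and C5 form a ring of four. By bond order is meant the Wiberg bond order in the IAO basis, by charge the IAO charge, at B3LYP-D3(BJ)/def2-SVP. The varied group stands on C3. The bond to ask about is the new one at that carbon, C1-C3, set against the two bonds that carry H3 across. At the transition state of the diazenyl (cis) member, C1-C3 is further along than C5-H3, and C1-C3 is further along than C3-H3 at the transition state of the diazenyl (cis) member. Same questions for the carbamimidoyl member. C1-C3 is further along than C5-H3 at the transition state of the carbamimidoyl member, and C1-C3 is further along than C3-H3 at the transition state of the carbamimidoyl member. On the position along the path, the transition state is central in both members. Set side by side, the two members are about the same in the share of its change in bond order that C5-H3 has made, the share of its change in bond order that C1-C3 has made, the share of its change in bond order that C3-H3 has made, the charge on H3 and the charge on C1, all at the transition state.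

Still to look at: the charges on two carbons, C3 with the varied group and C5 with the hydroxyl group. Starting with the carbonyl carbon, the charge on C3 at the transition state of the diazenyl (cis) member, 0.26 e, is more positive than that at the transition state of the carbamimidoyl member, 0.20 e. The charge on C5 at the transition state of the diazenyl (cis) member, 0.21 e, is more positive than that at the transition state of the carbamimidoyl member, 0.18 e. Where the step ends, the reaction energy in electronic energy between the minima at the two ends of the path at ωB97M-V/def2-TZVP//B3LYP-D3(BJ)/def2-SVP in the gas phase for the diazenyl (cis) member, -22.7 kcal/mol, and that for the carbamimidoyl member, -22.7 kcal/mol, are about the same.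

How far does all this hang on the method? The calculation has a 47.7 kcal/mol barrier in electronic energy above the complex of the two partners at B3LYP-D3(BJ)/def2-SVP in the gas phase for the carbamimidoyl member. Beside it stands a 43.9 kcal/mol barrier in electronic energy above the complex of the two partners at B3LYP-D3(BJ)/def2-SVP in the gas phase for the diazenyl (cis) member.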